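What happens in this step, and how high is its barrier?

Start with the groups on the reacting atoms in the reaction as drawn, `COC(=O)C[C:5](COC/[CH:2]=[CH:4]/[CH:1]=[CH2:6])=[CH2:9]>>COC(=O)C[C@@:5]12COC[C@@H:2]1[CH:4]=[CH:1][CH2:6][CH2:9]2`. As drawn, from left to right, this step is an intramolecular Diels-Alder reaction. The reactant is one open chain that holds both reacting parts. At one end stands a run of four carbons, C2, C4, C1 and C6, with the double bonds C4-C2 and C6-C1 joined through the single bond C1-C4. C6 is a methylene end with two hydrogens. C1 and C4 each carry one hydrogen. C2 carries one hydrogen and a methylene group, which reaches the ether oxygen. From that oxygen a second methylene group reaches C5, so three atoms link C2 to C5. C5 is doubly bonded to C9, a second methylene end. C5 has no hydrogen: besides the linking methylene group it carries a methylene group that bears the methyl ester group, so the carbonyl carbon of the ester stands one atom away from C5.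

Two bonds form: C6-C9 joins the two methylene ends, and C2-C5 joins the carbon on the oxygen link at the four-carbon end to the carbon that carries the ester side chain. C6-C1, C4-C2 and C9-C5 each drop to a single bond, and C1-C4 rises to a double bond. The new six-membered ring runs through C2, C4, C1, C6, C9 and C5, with its one double bond at C1-C4, and the link through oxygen closes a five-membered ring on the shared bond C2-C5. C5 now bears four carbons, and C2 bears three carbons and one hydrogen; each is a stereocentre as drawn.

Electronic energies in the gas phase, barriers from the reactant at its lowest located minimum; both levels on geometries from B3LYP-D3(BJ)/def2-SVP. Between B3LYP/def2-SVP and B3LYP-D3(BJ)/def2-SVP this step's barrier moves by -4.8 kcal/mol: from 28.4 kcal/mol to 23.6 kcal/mol. That move has a median of -7.3 kcal/mol in its class (329 steps computed alike) and runs from -9.0 kcal/mol to -4.6 kcal/mol in eight of ten: this step lies inside that span. Add the class's median to a barrier at B3LYP/def2-SVP: in eight of ten or more of these steps the sum lay within 2.7 kcal/mol of the barrier at B3LYP-D3(BJ)/def2-SVP; on a next step of the class allow for as much. This step's own sum, 21.1 kcal/mol, misses its barrier at B3LYP-D3(BJ)/def2-SVP by 2.5 kcal/mol: within the allowance.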